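Which bonds have to be made and broken in `CC(C)Oc1ccc(/[N:2]=[C:5](\C)[N:9]=[N+:8]=[N-:1])cc1>>CC(C)Oc1ccc(-[n:2]2[c:5](C)[n:9][n:8][n:1]2)cc1`? N2-N1 is the one new bond. C5-N9 gains double-bond character, while N2-C5, N9-N8 and N8-N1 give up bond order. Now look at what each atom carries. N2 bears the aryl ring with its isopropoxy group, C5 bears the methyl group, and N9, N8 and N1 make up the azide. N2 and N1 are the two ends of an open chain, so joining them closes a ring. Count the atoms of the ring in the product and you get a five-membered ring of four nitrogens and one carbon.

As drawn, from left to right, this step is an azide-tetrazole ring closure.

What do you mean, then, when you say "the barrier"? One saddle point can carry several numbers, all correct. So here is what stays open. How high is the climb? What happens to that number when you change the method on the same geometries? What happens when you change the surroundings? And where does the step lead?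

Let's fix the convention: what follows is electronic energy at ωB97M-V/def2-TZVP on geometries from B3LYP-D3(BJ)/def2-SVP in the gas phase wherever nothing else is named, with each barrier counted from the minimum at the reactant end of the path. To pass from the open chain over the saddle point, the molecule faces a barrier in electronic energy above the minimum at the reactant end of the path at ωB97M-V/def2-TZVP//B3LYP-D3(BJ)/def2-SVP in the gas phase that comes to 14.3 kcal/mol.

What if you keep the structures and change the method? With the saddle point and the minima on both sides kept as optimised at B3LYP-D3(BJ)/def2-SVP, the barrier in electronic energy above the minimum at the reactant end of the path in the gas phase comes to 13.6 kcal/mol at B3LYP-D3(BJ)/def2-SVP, 12.4 kcal/mol at B3LYP/6-31G(d), 11.7 kcal/mol at B3LYP-D3(BJ)/6-31G(d) and 14.3 kcal/mol at ωB97M-V/def2-TZVP.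

Now take two of those against the method that made the geometries. Set against B3LYP-D3(BJ)/def2-SVP, B3LYP/6-31G(d)//B3LYP-D3(BJ)/def2-SVP lowers the barrier, counted from the minimum at the reactant end of the path, by 1.2 kcal/mol, both in electronic energy in the gas phase. Next to that, set against B3LYP-D3(BJ)/def2-SVP, B3LYP-D3(BJ)/6-31G(d)//B3LYP-D3(BJ)/def2-SVP lowers the barrier, counted from the minimum at the reactant end of the path, by 1.9 kcal/mol, both in electronic energy in the gas phase.

And the surroundings? Two solvents and two continuum models make four cases. Take the first: going from the gas phase to a conductor-like polarizable continuum model of toluene at B3LYP-D3(BJ)/def2-SVP, in electronic energy, moves the barrier, counted from the minimum at the reactant end of the path, by 0.3 kcal/mol, which counts as about the same. Next, going from the gas phase to the SMD (solvation model based on density) continuum model of toluene at B3LYP-D3(BJ)/def2-SVP, in electronic energy, moves the barrier, counted from the minimum at the reactant end of the path, by 1.0 kcal/mol, which counts as about the same. Then, going from the gas phase to a conductor-like polarizable continuum model of acetonitrile at B3LYP-D3(BJ)/def2-SVP, in electronic energy, moves the barrier, counted from the minimum at the reactant end of the path, by 0.6 kcal/mol, which counts as about the same. Finally, going from the gas phase to the SMD (solvation model based on density) continuum model of acetonitrile at B3LYP-D3(BJ)/def2-SVP, in electronic energy, lowers the barrier, counted from the minimum at the reactant end of the path, by 1.3 kcal/mol.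

Where does the step lead, once the ring has closed? The ring closure shows a -13.2 kcal/mol reaction energy in electronic energy between the minima at the two ends of the path at B3LYP-D3(BJ)/def2-SVP in the gas phase. The step has a -19.7 kcal/mol reaction energy in electronic energy between the minima at the two ends of the path at ωB97M-V/def2-TZVP//B3LYP-D3(BJ)/def2-SVP in the gas phase.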